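Groups at the reacting atoms, read off the drawing: `C[CH:7]=[N+:1]=[N-:6].C[C:3](C)=[CH:4]C=O>>C[C@@H:7]1[N:1]=[N:6][C:3](C)(C)[C@@H:4]1C=O`. The step drawn here, read from left to right, is a 1,3-dipolar cycloaddition of a diazo compound to an alkene. On the left stands the diazo compound `C[CH:7]=[N+:1]=[N-:6]`: C7 carries one methyl group and one hydrogen and is double-bonded to N1, which bears the formal plus charge, and N1 is double-bonded to the end nitrogen N6, which bears the formal minus charge. The alkene partner `C[C:3](C)=[CH:4]C=O` is an unsaturated aldehyde: C3 carries two methyl groups, and C4, double-bonded to C3, carries one hydrogen and the aldehyde group. On the right stands one neutral molecule, `C[C@@H:7]1[N:1]=[N:6][C:3](C)(C)[C@@H:4]1C=O`, a five-membered ring of C7, N1, N6, C3 and C4 with a double bond between the two nitrogens. Two bonds are new: C7-C4 forms, joining the diazo carbon to the alkene carbon with the aldehyde group, and N6-C3 forms, joining the end nitrogen to the alkene carbon with the two methyl groups. C7-N1 drops to a single bond, and C4-C3 drops to a single bond. C7 and C4 are drawn as stereocentres in the product. One set of geometries, optimised at B3LYP-D3(BJ)/def2-SVP, serves both levels; the energies are electronic, in the gas phase; each reaction energy is taken between the separate, relaxed molecules of the two sides. At B3LYP-D3(BJ)/def2-SVP this step's reaction energy is -28.8 kcal/mol; at ωB97M-V/def2-TZVP it is -37.6 kcal/mol, a shift of -8.8 kcal/mol. Over 719 counted steps of this class, shifts run from -7.4 kcal/mol to -4.4 kcal/mol in eight cases of ten, with a median of -5.9 kcal/mol; this step, one of those counted, lies under that span. As to a further step of the class, take 5.9 kcal/mol off its reaction energy at B3LYP-D3(BJ)/def2-SVP to estimate the one at ωB97M-V/def2-TZVP; 1.5 kcal/mol is the margin, that span's farthest reach from its median; the margin is on the shift between the two levels alone, not on how accurate either level is. Worked on this step, -28.8 kcal/mol less 5.9 kcal/mol makes -34.7 kcal/mol; the value computed at ωB97M-V/def2-TZVP is -37.6 kcal/mol; the difference, 2.9 kcal/mol, is outside the margin.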